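The forecaster pictured one single event on seeing the structures. I write them down: `Brc1ccc([NH2+:8][BH3-:5])cc1.C1CC1[CH:9]=[O:7]>>Brc1ccc([NH:8][BH2:5])cc1.C1CC1[CH2:9][OH:7]`. As drawn, from left to right, this step is a transfer of two hydrogens from an amine borane to a carbonyl group. Partner A is `[BH3-:5][NH2+:8]c1ccc(Br)cc1`, which bears H8, B5, H5 and N8, and partner B is `[O:7]=[CH:9]C1CC1`, which bears O7 and C9.

I read the drawing before anything else. N8 carries H8, the para-bromophenyl ring and B5. B5 carries H5 and two more hydrogens. The drawing puts a plus on N8 and a minus on B5. The bromine stands para to N8 on the ring. O7 is doubly bonded to C9, and C9 carries a three-membered ring. The bromine and the three-membered ring keep all their bonds as drawn. H8 must leave N8 and end on O7. H5 must leave B5 and end on C9. Two bonds form, H8-O7 and H5-C9. Two break, H8-N8 and B5-H5. C9-O7 drops to a single bond. I commit to that reading and move on to the reasoning from the structures.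

The forecaster pictured all of this passing through one cyclic transition state. It reasoned that a bimolecular step of that kind would be entropically demanding. The forecaster judged the barrier from that demand. The forecaster reasoned that the bromophenyl group on N8 would make H8 more acidic. It thought the same group would weaken the dative link between N8 and B5. It expected the hydrogens on B5 to be somewhat less hydridic. It argued that the cyclopropyl group should slightly lower the electrophilicity of C9. The forecaster concluded that the transfer of H5 to C9 would be the harder, more advanced part. It expected the transfer of H8 to lag. H8-N8 should then be stretched only modestly at the saddle point. H5-C9 should stand between a long contact and a full bond. The forecaster reasoned that the drive toward the products would balance that lag. It concluded that the transition state would be central overall.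

Now the calculation. I need energies next, so I fix their meaning. Unless something else is named, an energy here is a free energy (harmonic, 1 M) at ωB97M-V/def2-TZVP on geometries from B3LYP-D3(BJ)/def2-SVP in the gas phase and a barrier is counted from the separated molecules. The climb comes out as a barrier of 16.4 kcal/mol at ωB97M-V/def2-TZVP//B3LYP-D3(BJ)/def2-SVP in the gas phase, in free energy (harmonic, 1 M), above the separated molecules. The blind forecast of 25.0 kcal/mol for the barrier in free energy (harmonic, 1 M) above the separated molecules at ωB97M-V/def2-TZVP//B3LYP-D3(BJ)/def2-SVP in the gas phase proved 8.6 kcal/mol too high. Across the whole arrow I note a -21.2 kcal/mol reaction energy at ωB97M-V/def2-TZVP//B3LYP-D3(BJ)/def2-SVP in the gas phase, in free energy (harmonic, 1 M), between the separate, relaxed molecules of the two sides.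

What does each partner pay to reach the top? The electronic distortion energy of partner A at B3LYP-D3(BJ)/def2-SVP in the gas phase, 21.7 kcal/mol, is larger than that of partner B, 16.3 kcal/mol. The reply to that cost is an electronic interaction energy of -38.0 kcal/mol between the two distorted partners at the transition state at B3LYP-D3(BJ)/def2-SVP in the gas phase. The frontier orbitals come next. The gap from the HOMO of partner B to the LUMO of partner A at B3LYP-D3(BJ)/def2-SVP, 5.8 eV, is smaller than the gap from the HOMO of partner A to the LUMO of partner B at B3LYP-D3(BJ)/def2-SVP, 6.3 eV.

I go on one bond at a time, and I begin around H8. The path holds H8-N8 at 1.03 Å at the reactant end of the path and H8-N8 at 1.16 Å at the transition state. The forecast of 1.15 Å for H8-N8 proved 0.01 Å too short, which counts as a hit. I turn to H5 and its boron side, where I note B5-H5 at 1.23 Å at the reactant end of the path and B5-H5 at 1.36 Å at the transition state. At the carbon I see H5-C9 at 1.11 Å at the product end of the path and H5-C9 at 1.39 Å at the transition state. The forecast of 1.45 Å for H5-C9 proved 0.06 Å too long, which counts as a hit. The oxygen shows H8-O7 at 0.97 Å at the product end of the path and H8-O7 at 1.33 Å at the transition state.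

Lengths leave one question open: how far has each bond come? By bond order is meant the Wiberg bond order in the IAO basis, by charge the IAO charge, at B3LYP-D3(BJ)/def2-SVP. The bond order of H5-C9 at the transition state, 0.42, is larger than that of H8-O7, 0.32. The bond order of H8-N8 at the transition state, 0.57, and that of B5-H5, 0.52, are about the same. I also read a bond order of 1.35 for C9-O7 at the transition state and a bond order of 0.88 for B5-N8. On O7 the calculation has a charge of -0.42 e on O7 at the reactant end of the path and a charge of -0.54 e on O7 at the transition state. On B5 I read a charge of -0.35 e on B5 at the reactant end of the path and a charge of -0.17 e on B5 at the transition state.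

Now the progress of each bond, in pairs. H8-N8 has covered 30% of the way to its product bond order, and H8-O7 has covered 31% of the way to its product bond order. B5-H5 has covered 47% of the way to its product bond order, and H5-C9 has covered 44% of the way to its product bond order. B5-H5 is further along than H8-N8 at the transition state. Along the path the bonds change in one stage. On average the four forming and breaking bonds stand at 38% of their change in bond order at the transition state. The blind forecast that the transition state would be central does not hold: the saddle point is early.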